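Two molecules, and two ways to join them. One is `CCC[C:6]#[N+:4][S-:8]`: a chain of C6, N4 and S8, with a propyl group on C6, a formal positive charge on N4 and a formal negative charge on S8. The other is `c1cncc([C:7]#[CH:1])c1`: a triple bond between C7 and C1, with the pyridine ring on C7 and a hydrogen on C1.

The ends of the chain, C6 and S8, must each find a carbon of the triple bond, and there are two ways to pair them. On the substituted carbon at sulfur path, C6-C1 forms and S8-C7 forms, and the product is `CCC[c:6]1[cH:1][c:7](-c2cccnc2)[s:8][n:4]1`. On the substituted carbon at carbon path, C6-C7 forms and S8-C1 forms, and the product is `CCC[c:6]1[n:4][s:8][cH:1][c:7]1-c1cccnc1`. Two bonds form on each path, the same atoms take part, and the pairing is what differs. C6-N4 and C7-C1 are drawn as triple bonds in the starting molecules and as ring bonds in each product.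

The drawings leave three things open. What does each transition state look like? How high does each stand above the separated molecules? And where the two differ, at which atoms do they differ?

A claim about a bond in motion needs a measure, and here the charges are IAO charges and the bond orders are of Wiberg's kind, in the IAO basis, at B3LYP-D3(BJ)/def2-SVP. Take the substituted carbon at sulfur path and ask how far each new bond has come. C6-C1 stands at 20% of its change in bond order at the transition state of the substituted carbon at sulfur path, and S8-C7 stands at 14% of its change in bond order. The same question goes to the substituted carbon at carbon path. C6-C7 stands at 17% of its change in bond order at the transition state of the substituted carbon at carbon path, and S8-C1 stands at 25% of its change in bond order. Do these points lie close to the starting molecules or close to the products? The transition state is early in both paths.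

Height is the next thing to pin down, and a convention has to stand in place for it: the level is ωB97M-V/def2-TZVP//B3LYP-D3(BJ)/def2-SVP in the gas phase and the energies are given in electronic energy, unless something else is named; a barrier is counted from the separated molecules. Set side by side in the calculation, from the substituted carbon at carbon path to the substituted carbon at sulfur path the barrier in electronic energy above the separated molecules at ωB97M-V/def2-TZVP//B3LYP-D3(BJ)/def2-SVP in the gas phase goes up by 1.5 kcal/mol, from 10.0 kcal/mol to 11.5 kcal/mol. On these barriers, the substituted carbon at carbon path is favoured over the substituted carbon at sulfur path, of the paths computed.

A sceptic still has questions to put to that gap. Do the two products stand apart in energy? The reaction energy in electronic energy between the separate, relaxed molecules of the two sides at ωB97M-V/def2-TZVP//B3LYP-D3(BJ)/def2-SVP in the gas phase on the substituted carbon at carbon path, -84.4 kcal/mol, and that on the substituted carbon at sulfur path, -84.7 kcal/mol, are about the same. And what of the level used for the geometries, which brings barriers of its own? The barrier in electronic energy above the separated molecules at B3LYP-D3(BJ)/def2-SVP in the gas phase on the substituted carbon at carbon path, 5.5 kcal/mol, and that on the substituted carbon at sulfur path, 5.8 kcal/mol, are about the same.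

That leaves the transition states themselves, to be examined atom by atom. C6 bears the propyl group and bonds to a different carbon on each path. The charge on C6 at the transition state of the substituted carbon at carbon path, 0.12 e, and that at the transition state of the substituted carbon at sulfur path, 0.12 e, are about the same. C7 and C1 come next, each with a different partner on each path. One transition state carries a charge of -0.01 e on C7 at the transition state of the substituted carbon at sulfur path beside a charge of -0.24 e on C1. The other carries a charge of -0.09 e on C7 at the transition state of the substituted carbon at carbon path beside a charge of -0.20 e on C1. The atom still to examine is S8, the end of the chain with the formal negative charge in the starting molecule. The charge on S8 at the transition state of the substituted carbon at carbon path, 0.06 e, is more positive than that at the transition state of the substituted carbon at sulfur path, -0.01 e. Does the charge on S8 at the transition state go along with the barrier in this pair?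

In this pair the lower barrier in electronic energy above the separated molecules at ωB97M-V/def2-TZVP//B3LYP-D3(BJ)/def2-SVP in the gas phase goes with the more positive charge on S8 at the transition state.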